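Student: Which bonds have to be made and broken in this reaction?

Tutor: Start from the labelled structures: `O=C[C:8]1=[CH:6][CH2:2][N:9]=[N:3][CH2:7]1>>O=C[C:8]([CH:6]=[CH2:2])=[CH2:7].[N:9]#[N:3]`.

The step drawn here, read from left to right, is a retro-Diels-Alder loss of dinitrogen from a 3,6-dihydropyridazine to a diene.

C2-N9 and C7-N3 break, the two ring bonds that tie the nitrogen pair to carbon. No bond forms between atoms that were apart. The reactant is a six-membered ring running C8, C6, C2, N9, N3, C7 and back to C8. C2 and C7 are its methylene carbons, each bonded to one nitrogen. C8 carries a formyl group and is joined to C6 by the ring's carbon-carbon double bond. In the products, C6-C8 drops to a single bond, while C2-C6 and C8-C7 each rise to a double bond. N3-N9, double in the ring, is triple in dinitrogen. The other product is a diene whose methylene ends are C2 and C7.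

Barriers are heights above the reactant at its lowest located minimum; one level serves throughout, B3LYP-D3(BJ)/def2-SVP, and the energies are electronic; nothing was optimised in a solvent model: the gas-phase geometries are kept, and the energy in such a model is computed on them as they are. For this step the calculation gives a barrier of 8.9 kcal/mol in the gas phase and of 10.1 kcal/mol in a conductor-like polarizable continuum model of toluene, and the shift is +1.2 kcal/mol. Among the steps counted for the class, 345 in all, the median shift of the barrier is +1.0 kcal/mol; eight of ten lie between +0.5 kcal/mol and +1.2 kcal/mol; this step belongs to those counted and lies at the upper edge of that span. With a further step of the class in view, to get the barrier in the conductor-like model of toluene, add 1.0 kcal/mol to the one in the gas phase; the margin that goes with the estimate is 0.5 kcal/mol, the span's greatest distance from the median; such a margin leaves the continuum model's own error aside. On the present step 8.9 kcal/mol plus 1.0 kcal/mol comes out at 9.9 kcal/mol, while the conductor-like model of toluene gives 10.1 kcal/mol, so that 0.2 kcal/mol lies between the two, inside the margin; with nothing added the gap would be 1.2 kcal/mol.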